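`[NH:3]=[CH2:1].C#C[NH:5][C:6]#C`

Here is the step, and you start with the bonds to be made and broken at C1, N3, N5 and C6: `[NH:3]=[CH2:1].C#C[NH:5][C:6]#C>>C#C[NH:5][CH2:1][NH:3][C:6]#C`. The steps of one class all share one pattern of changing bonds between the same elements; in this step two carbon-nitrogen bonds form, a carbon-nitrogen bond breaks and a carbon-nitrogen double bond becomes a single bond; the members are steps that start from two molecules, taken from a public data set and computed anew. The class takes in which changing bonds share an atom and leaves out all else in a structure; in size the members go up to 10 non-hydrogen atoms.

What does each molecule bring? One is methanimine: C1 carries two hydrogens, N3 carries one, and a double bond joins the two atoms. The other is diethynylamine: N5 carries one hydrogen and two ethynyl groups, and C6 is the carbon of one ethynyl group that is bonded to N5. C6 has no hydrogen; its other neighbour is the terminal alkyne carbon, joined to it by the triple bond, and that terminal carbon carries a hydrogen.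

Which atom pairs up with which? C1-N5 forms, so the amine nitrogen takes on the carbon of the imine. N3-C6 forms, so the imine nitrogen takes on the ethynyl carbon. N5-C6 breaks, and C1-N3 drops to a single bond. Where do these changes meet? At the saddle point C1, N3, C6 and N5 form a ring of four atoms.

And what is new in the product? C1 is now a methylene carbon between N3 and N5. N3 bears a hydrogen, C1 and the ethynyl group through C6, and N5 bears a hydrogen, C1 and its one remaining ethynyl group.

Both barriers count from the separated molecules, at B3LYP-D3(BJ)/def2-SVP, with geometries and harmonic frequencies of that level, as ideal gases at 298.15 K and 1 atm each; in this class two molecules meet at the saddle point. A free energy of activation holds more than the electronic barrier: the changes in zero-point energy and thermal enthalpy, and the entropy change times minus the temperature. This step's barrier is 49.9 kcal/mol in electronic energy and 63.2 kcal/mol in free energy: a correction of +13.3 kcal/mol. Two molecules become one unit at the saddle point, so free motion turns into vibration: the entropy term alone comes to +12.9 kcal/mol. Among 102 steps of this class the correction runs from +12.0 kcal/mol to +15.1 kcal/mol in four cases of five, with +13.9 kcal/mol as its median; the step told here lies inside that range. On a further step of the class add 13.9 kcal/mol to the electronic barrier and keep a margin of 1.9 kcal/mol: that held in at least four of five counted steps. On this step the rule predicts 63.8 kcal/mol, the calculation finds 63.2 kcal/mol, 0.6 kcal/mol away, inside the margin.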